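`C/[N:2]=[O+:8]/[CH2-:1].N[C:6](=O)[CH3:9]`

Let us take this case slowly, and you can follow each atom with me. Begin with the ring: at the transition state the reacting atoms C1, O8, N2, C6 and C9 form a ring of five atoms. Where do they come from? One partner is `C/[N:2]=[O+:8]/[CH2-:1]`, a chain in which the methylene carbon C1 carries a formal negative charge, O8 a formal positive charge, and N2 bears a methyl group. The other partner is `N[C:6](=O)[CH3:9]`, where the carbonyl carbon C6 holds an amino group, an oxygen and the methyl carbon C9. The product is `C[N:2]([O:8][CH2:1][CH3:9])[C:6](N)=O`.

Compare the two sides and read off what must happen. C1-C9 forms, which turns the methylene end into an ethyl group on O8. N2-C6 forms, which puts the carbonyl carbon on nitrogen. C9-C6 breaks, so the methyl group leaves the carbonyl carbon and ends up on C1. You see that the methyl group travels across the ring from one carbon to another.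

That leaves you with questions. Do these bonds change all at once or one after the other? Where on the path does the transition state lie? How high is the climb?

Two conventions, so that you can read what comes. For the bonds, bond orders are Wiberg bond orders in the IAO basis and charges are IAO charges. For the heights, energies are given in electronic energy at B3LYP-D3(BJ)/def2-SVP in the gas phase, unless something else is named, and a barrier is counted from the complex of the two partners.

Now walk along the path from the reactant end. Stop at a point in the middle region and look at three things: the distance between nitrogen and the carbonyl carbon, the hold of that carbon on its methyl group, and the gap between the methyl group and C1. In the calculation, 49% into the stretch of the path in which the bonds change, the electronic energy at B3LYP-D3(BJ)/def2-SVP in the gas phase stands at 41.2 kcal/mol above the complex of the two partners; C1-C9 is 2.52 Å long (bond order 0.09), N2-C6 is 1.62 Å long (0.70), C9-C6 is 1.66 Å long (0.85).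

What is the sequence, then? As for nitrogen and the methyl group's old bond, along the path N2-C6 changes before C9-C6. As for the two new bonds, along the path C1-C9 lags behind N2-C6.

Where is the top? The computed path shows that the transition state comes at 63% of the stretch of the path in which the bonds change. How high is it? The climb comes out as a barrier of 46.7 kcal/mol in electronic energy above the complex of the two partners at B3LYP-D3(BJ)/def2-SVP in the gas phase. Single-point energies on the same geometries give a barrier of 42.7 kcal/mol in electronic energy above the complex of the two partners at ωB97M-V/def2-TZVP//B3LYP-D3(BJ)/def2-SVP in the gas phase.

Go on past the top toward the product end. Look once more at the same three distances, and above all at where the methyl carbon C9 now stands between its old neighbour and its new one. Close to the end of the stretch, 97% into the stretch of the path in which the bonds change, the electronic energy at B3LYP-D3(BJ)/def2-SVP in the gas phase stands at 3.0 kcal/mol above the complex of the two partners; C1-C9 is 1.92 Å long (bond order 0.89), N2-C6 is 1.43 Å long (1.06), C9-C6 is 2.33 Å long (0.06).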